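The reactant `OC/[CH:5]=[CH:2]\[O:3][CH2:6][CH:7]=[CH2:1]` is an allyl vinyl ether. O3 links the vinyl carbon C2 to the allyl methylene C6, and C5, the outer vinyl carbon, bears a hydroxymethyl group. The allyl part, C6, C7 and C1, carries only hydrogens.

Which bonds must change to reach `OC[C@H:5]([CH2:1][CH:7]=[CH2:6])[CH:2]=[O:3]`? C5-C1 forms and O3-C6 breaks. C2-O3 rises to a double bond, which gives the aldehyde, and C6-C7 rises to a double bond as well. C5-C2 drops to a single bond, and so does C7-C1. At the saddle point the reacting atoms form a ring of six atoms, in a chair.

What would one expect for the height of the barrier from the structures alone? The forecaster reasoned that the hydroxymethyl group on the bond-forming carbon should have only a mild effect. It thought that a contact between the free hydroxyl group and the oxygen of the ether or of the nascent carbonyl group could ease the climb somewhat. The barrier was therefore expected to lie a little below that of the unsubstituted parent ether.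

And for the reaction energy? The forecaster argued that trading a carbon-oxygen single bond and a carbon-carbon double bond for a carbon-carbon single bond and a carbon-oxygen double bond should release much energy. It reasoned that the hydroxyl group might stabilise the aldehyde, so that the release should be somewhat greater than for the parent.

Before any energy, the convention: the level is ωB97M-V/def2-TZVP//B3LYP-D3(BJ)/def2-SVP in the gas phase and the energies are given in electronic energy, unless something else is named; a barrier is counted from the reactant at its lowest located minimum. For this saddle point the calculation gives a barrier in electronic energy above the reactant at its lowest located minimum at ωB97M-V/def2-TZVP//B3LYP-D3(BJ)/def2-SVP in the gas phase that comes to 29.5 kcal/mol. The blind forecast of 30.0 kcal/mol for the barrier in electronic energy above the reactant at its lowest located minimum at ωB97M-V/def2-TZVP//B3LYP-D3(BJ)/def2-SVP in the gas phase lies 0.5 kcal/mol over the calculated value and counts as a hit. The two sides of the step are separated by a -20.6 kcal/mol reaction energy in electronic energy between the separate, relaxed molecules of the two sides at ωB97M-V/def2-TZVP//B3LYP-D3(BJ)/def2-SVP in the gas phase. As to that quantity, the blind forecast of -20.0 kcal/mol for the reaction energy in electronic energy between the separate, relaxed molecules of the two sides at ωB97M-V/def2-TZVP//B3LYP-D3(BJ)/def2-SVP in the gas phase lies 0.6 kcal/mol over the calculated value and counts as a hit.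

What does the same saddle point give in other kinds of energy? With the vibrations at rest included, one finds a barrier in electronic energy with zero-point energy above the reactant at its lowest located minimum at ωB97M-V/def2-TZVP//B3LYP-D3(BJ)/def2-SVP in the gas phase that comes to 28.5 kcal/mol. The enthalpy of activation is the difference in heat content between saddle point and reactant, thermal energy of motion included. Here it appears as a barrier in enthalpy above the reactant at its lowest located minimum at ωB97M-V/def2-TZVP//B3LYP-D3(BJ)/def2-SVP in the gas phase that comes to 27.9 kcal/mol. Next comes a barrier in free energy (harmonic, 1 atm) above the reactant at its lowest located minimum at ωB97M-V/def2-TZVP//B3LYP-D3(BJ)/def2-SVP in the gas phase that comes to 30.0 kcal/mol. Treating the low modes differently yields a barrier in free energy (low modes after Grimme, 1 atm) above the reactant at its lowest located minimum at ωB97M-V/def2-TZVP//B3LYP-D3(BJ)/def2-SVP in the gas phase that comes to 29.5 kcal/mol. The other standard state leaves a barrier in free energy (harmonic, 1 M) above the reactant at its lowest located minimum at ωB97M-V/def2-TZVP//B3LYP-D3(BJ)/def2-SVP in the gas phase that comes to 30.0 kcal/mol.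

What do other levels make of the same geometries? Side by side, the barrier in electronic energy above the reactant at its lowest located minimum in the gas phase, always with the saddle point and the minima on both sides as optimised at B3LYP-D3(BJ)/def2-SVP, comes to 23.4 kcal/mol at B3LYP-D3(BJ)/def2-SVP, 25.7 kcal/mol at B3LYP/6-31G(d), 29.5 kcal/mol at M06-2X/6-31G(d), 29.2 kcal/mol at ωB97X-D/6-311+G(d,p) and 29.5 kcal/mol at ωB97M-V/def2-TZVP.

Last, the medium. For acetonitrile, going from the gas phase to the SMD (solvation model based on density) continuum model of acetonitrile at B3LYP-D3(BJ)/def2-SVP, in electronic energy, moves the barrier, counted from the reactant at its lowest located minimum, by 0.5 kcal/mol, which counts as about the same. For toluene, going from the gas phase to the SMD (solvation model based on density) continuum model of toluene at B3LYP-D3(BJ)/def2-SVP, in electronic energy, moves the barrier, counted from the reactant at its lowest located minimum, by 0.4 kcal/mol, which counts as about the same.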